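Start with what both reactions share. The two steps are `CCOC(=O)[C@@:5](C)([CH2:7][CH:2]=[CH2:3])[CH:4]=[CH2:9]>>CCOC(=O)/[C:5](C)=[CH:4]\[CH2:9][CH2:3][CH:2]=[CH2:7]` and `CCC(=O)[C@:5](C)([CH2:7][CH:2]=[CH2:3])[CH:4]=[CH2:9]>>CCC(=O)/[C:5](C)=[CH:4]\[CH2:9][CH2:3][CH:2]=[CH2:7]`. In each, C5 carries a methyl group, a three-carbon arm through C7, C2 and C3, and a two-carbon arm through C4 and C9. In each, the new bond C3-C9 forms and C7-C5 breaks. C2-C7 and C5-C4 rise to double bonds, while C3-C2 and C4-C9 drop to single bonds. At the transition state of both, the reacting atoms form a ring of six atoms, a boat, and the carbonyl group on C5 is s-cis to the forming C5-C4 double bond.

What differs is one group on C5: ethoxycarbonyl in one member, propanoyl in the other. That group stands directly on a reacting atom, and C5 is the atom that gives up its bond to C7. A sceptic has several things to ask here. Does the exchange move the barrier at all? Does it alter the balance between the bond breaking at C5 and the bond forming at the far end of the ring? Does it alter where the step ends?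

Any barrier needs a stated footing: the level is ωB97M-V/def2-TZVP//B3LYP-D3(BJ)/def2-SVP in the gas phase and the energies are given in electronic energy, unless something else is named; a barrier is counted from the reactant at its lowest located minimum. The calculation gives a 43.6 kcal/mol barrier in electronic energy above the reactant at its lowest located minimum at ωB97M-V/def2-TZVP//B3LYP-D3(BJ)/def2-SVP in the gas phase for the ethoxycarbonyl member. Its partner comes to a 44.6 kcal/mol barrier in electronic energy above the reactant at its lowest located minimum at ωB97M-V/def2-TZVP//B3LYP-D3(BJ)/def2-SVP in the gas phase for the propanoyl member. What separates the two? The barrier in electronic energy above the reactant at its lowest located minimum at ωB97M-V/def2-TZVP//B3LYP-D3(BJ)/def2-SVP in the gas phase of the ethoxycarbonyl member lies 1.1 kcal/mol below that of the propanoyl member.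

Now the transition states, and for those a measure of bond change has to be agreed: by bond order is meant the Wiberg bond order in the IAO basis, by charge the IAO charge, at B3LYP-D3(BJ)/def2-SVP. The bond to ask about is the one attached to the changed carbon, C7-C5, set against C3-C9. How do these two stand with the ester group on C5? C7-C5 is further along than C3-C9 at the transition state of the ethoxycarbonyl member. Turning to the ketone group, at the transition state of the propanoyl member, C7-C5 is further along than C3-C9.

Where on the path does the saddle point stand? The transition state is central in both members. Could a difference hide in the progress of the two bonds, in the charges on C3, C7, C5 and C9, or in how evenly the bonds change? The two members are about the same in the mean share of their change in bond order that the two forming and breaking bonds have made, the charge on C3, the charge on C7, the charge on C5, the charge on C9 and the synchronicity, all at the transition state.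

Where does each step end? The reaction energy in electronic energy between the separate, relaxed molecules of the two sides at ωB97M-V/def2-TZVP//B3LYP-D3(BJ)/def2-SVP in the gas phase for the propanoyl member, -1.7 kcal/mol, and that for the ethoxycarbonyl member, -2.6 kcal/mol, are about the same.

One check remains: how do the two barriers stand with the method that produced the geometries? The barrier in electronic energy above the reactant at its lowest located minimum at B3LYP-D3(BJ)/def2-SVP in the gas phase for the propanoyl member, 34.3 kcal/mol, and that for the ethoxycarbonyl member, 33.7 kcal/mol, are about the same.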